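The question is which bonds change between the labelled atoms of `COC(=O)[C@:1]12[C@@H](C(F)(F)F)[C@H](C)[C@H:7]([CH:6]=[CH:3]1)[O:2][C:4]2=O>>COC(=O)[C:1]1=[CH:3][CH:6]=[CH:7][C@@H](C)[C@@H]1C(F)(F)F.O=[C:4]=[O:2]`, and what barrier the step carries.

As drawn, from left to right, this step is a retro-Diels-Alder loss of carbon dioxide from the bicyclic adduct of a 2-pyrone and an alkene.

C1 carries the methyl ester group and is bonded to C3, to C4 and to a ring carbon that bears the trifluoromethyl group. Next to that carbon stands a ring carbon with a methyl group, and this one is bonded to C7. C7 carries one hydrogen and is bonded to O2 and C6. C3 and C6 each carry one hydrogen and are joined by the reactant's carbon-carbon double bond. C4 is a carbonyl carbon bonded to C1 and O2. Three bridges of two atoms each link C1 and C7: C3 with C6, C4 with O2, and the two carbons with the substituents. Any two of these bridges make up a six-membered ring.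

Two bonds break. C1-C4 breaks, and C7-O2 breaks. O2-C4 rises to a double bond. C4 leaves with O2 and its carbonyl oxygen as `O=C=O`. The other product, `COC(=O)[C:1]1=[CH:3][CH:6]=[CH:7][C@@H](C)[C@@H]1C(F)(F)F`, has a six-membered ring of carbon atoms that holds C1, C3, C6 and C7 along with the two substituted carbons. In that ring C1-C3 rises to a double bond, C6-C7 rises to a double bond, and C3-C6 drops to a single bond. C1 and C7 are drawn as stereocentres in the reactant and as double-bond carbons in the product.

The level is B3LYP-D3(BJ)/def2-SVP throughout, and the kind of energy is electronic; as its zero a barrier has the reactant at its lowest located minimum; every structure stays as optimised in the gas phase; a solvent model changes the energy alone.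

For this step the calculation gives a barrier of 31.7 kcal/mol in the gas phase and of 31.3 kcal/mol in a conductor-like polarizable continuum model of toluene; that makes a shift of -0.4 kcal/mol.

Taking the 400 counted steps of the class together, the median of the shifts is -0.9 kcal/mol, and -1.2 kcal/mol to -0.3 kcal/mol is the span of eight in ten; this step, itself counted, lies within that span.

With a further step of the class in view, take 0.9 kcal/mol off its barrier in the gas phase to estimate the one in the conductor-like model of toluene; the margin that goes with the estimate is 0.6 kcal/mol, the farthest that the span runs from its median; the margin takes up the spread of the shift: how near a continuum model comes to a real solvent is another matter; at 0.6 kcal/mol the margin is over half of the median's 0.9 kcal/mol: the rule says which way the barrier shifts rather than how far.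

For the step at hand, 31.7 kcal/mol less 0.9 kcal/mol gives 30.8 kcal/mol; computed in the conductor-like model of toluene, the barrier is 31.3 kcal/mol, a distance of 0.5 kcal/mol, inside the margin; without the 0.9 kcal/mol of the rule the gap is 0.4 kcal/mol, the smaller of the two: here the 0.9 kcal/mol takes the estimate further off.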